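I begin with what the forecaster could and could not see. It could not see a single number of the calculation. It could see the structures, the bonds that change, the level and the medium. I write the step down as it stood: `C/[CH:6]=[CH:4]\[O:7][B:1](C)C.[CH2:5]=[O:8]>>C[C@@H:6]([CH:4]=[O:7])[CH2:5][O:8][B:1](C)C`. As drawn, from left to right, this step is an aldol addition of a boron enolate to an aldehyde over a ring of six in which boron passes from the enolate's oxygen to the aldehyde's. Partner A is `C/[CH:6]=[CH:4]\[O:7][B:1](C)C`, which bears B1, C4, C6 and O7, and partner B is `[CH2:5]=[O:8]`, which bears C5 and O8.

I read the drawing before anything else. C6 carries a methyl group and a double bond to C4. C4 is bonded to O7, and O7 to B1. B1 carries two methyl groups. O8 is double-bonded to C5. Now the changes. C6-C5 forms. B1-O8 forms. O7-B1 breaks. C4-O7 rises to a double bond. C6-C4 drops to a single bond. O8-C5 drops to a single bond. That is all the drawing gives me.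

I retrace the forecaster's reasoning before I touch a number. The forecaster pictured O8 already bound to B1 in the complex of the two partners. It reasoned that C6 would have to approach C5 while boron would slide toward O8. It judged that only modest reorganization would be needed. The forecaster thought the methyl on C6 would add donor character to the enolate. It expected a low barrier from a very reactive carbonyl and a strongly Lewis acidic boron. The forecaster reasoned that a low barrier and a strongly exothermic step would make the transition state early. It expected C6-C5 to be still long at that point. It expected O7-B1 to be only mildly stretched beyond its resting length.

Now the calculation. I start at the saddle point. The reacting atoms form a ring of six atoms there, a chair. The optimised structure has a single imaginary frequency of 102i cm-1. What moves in that mode? Of the stretching of the three forming and breaking bonds in the imaginary mode, C6-C5 makes up 88%.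

I take the carbon bond next. I fix the scale with a C6-C5 distance of 1.54 Å at the product end of the path. The saddle point has a C6-C5 distance of 2.33 Å at the transition state. The forecast of 2.20 Å for C6-C5 is 0.13 Å shorter than the calculated value and counts as a hit.

Then the bond that breaks. Its start is an O7-B1 distance of 1.38 Å at the reactant end of the path. The optimised structure has an O7-B1 distance of 1.55 Å at the transition state. The forecast of 1.50 Å for O7-B1 is 0.05 Å shorter than the calculated value and counts as a hit. At boron itself, O7-B1 at the transition state, 1.55 Å, is shorter than B1-O8, 1.60 Å.

How high is the climb? The level is PBE0-D3(BJ)/def2-SVP//B3LYP-D3(BJ)/def2-SVP in the gas phase and the energies are given in electronic energy, unless something else is named; a barrier is counted from the complex of the two partners. Between the two ends I note a -28.5 kcal/mol reaction energy in electronic energy between the minima at the two ends of the path at PBE0-D3(BJ)/def2-SVP//B3LYP-D3(BJ)/def2-SVP in the gas phase. For the saddle point I go through the methods one by one. On the geometries optimised at B3LYP-D3(BJ)/def2-SVP, the saddle point's and those of the minima on both sides, the barrier in electronic energy above the complex of the two partners in the gas phase comes to 4.3 kcal/mol at B3LYP-D3(BJ)/def2-SVP, 5.8 kcal/mol at M06-2X/6-311+G(d,p), 5.3 kcal/mol at M06-2X/def2-TZVP, 7.9 kcal/mol at ωB97X-D/6-311+G(d,p) and 0.6 kcal/mol at PBE0-D3(BJ)/def2-SVP. The blind forecast of 9.0 kcal/mol for the barrier in electronic energy above the complex of the two partners at PBE0-D3(BJ)/def2-SVP//B3LYP-D3(BJ)/def2-SVP in the gas phase lies 8.4 kcal/mol over the calculated value.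

What does reaching this saddle point cost each partner? The electronic distortion energy of partner B at B3LYP-D3(BJ)/def2-SVP in the gas phase, 6.8 kcal/mol, is smaller than that of partner A, 36.4 kcal/mol. Next comes an electronic interaction energy of -45.2 kcal/mol between the two distorted partners at the transition state at B3LYP-D3(BJ)/def2-SVP in the gas phase.

Now the electrons and the bonds. The bond orders are of Wiberg's kind, in the IAO basis and the charges are IAO charges, at B3LYP-D3(BJ)/def2-SVP. Between the partners, partner B has given up 0.07 e of charge at the transition state, and partner A has taken up 0.07 e of charge at the transition state.

How far has each bond travelled? I read C6-C5 with a bond order of 0.28 at the transition state, B1-O8 with a bond order of 0.66 and O7-B1 with a bond order of 0.74. I turn each into progress. For the carbon bond, C6-C5 has made 28% of its change in bond order. For boron's new link, B1-O8 has made 52% of its change in bond order. For its old link, O7-B1 has made 35% of its change in bond order. B1-O8 is further along than C6-C5 at the transition state. For the ring as a whole, the three forming and breaking bonds have made 38% of their change in bond order on average at the transition state. The blind forecast that the transition state would be early holds: the transition state is early.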